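The question is how high the barrier is on each of the two ways in which `CC(C)C#[N+][O-]` can add to `C=C(C)F`, and what sets the two transition states apart.

In the nitrile oxide, `CC(C)[C:5]#[N+:9][O-:2]`, C5 carries the isopropyl group and is triply bonded to N9, which bears the formal plus charge. N9 carries the terminal oxygen O2, which bears the formal minus charge and no further group. In the alkene, `C[C:6](F)=[CH2:3]`, C6 carries a methyl group and the fluorine, while C3 is a plain methylene end.

Two orientations are open. On the substituted carbon at oxygen path, `CC(C)[C:5]#[N+:9][O-:2].C[C:6](F)=[CH2:3]>>CC(C)[C:5]1=[N:9][O:2][C@@:6](C)(F)[CH2:3]1`, C5-C3 and O2-C6 form. On the substituted carbon at carbon path, `CC(C)[C:5]#[N+:9][O-:2].C[C:6](F)=[CH2:3]>>CC(C)[C:5]1=[N:9][O:2][CH2:3][C@:6]1(C)F`, C5-C6 and O2-C3 form. On each path two bonds form, C3-C6 drops to a single bond and C5-N9 drops to a double bond. On both paths the reacting atoms form a ring of five atoms at the transition state.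

The forecaster reasoned that the isopropyl group on C5 would press against the methyl group and the fluorine if C5 met C6. It thought that the bare oxygen O2 would meet C6 with less trouble, and that C5 would approach the methylene C3 more freely. The forecaster argued that fluorine and methyl would both donate into the alkene, and that this would make C3 the more nucleophilic carbon. It reasoned that C5 would be the electrophilic end of the nitrile oxide and would pair with C3, and that O2 would take the more electron-poor C6. The forecaster expected that the substituted carbon at oxygen path would have the lower barrier, and that the isopropyl group on C5 would make the margin clear.

The energies come next. Barriers are counted from the separated molecules; unless something else is named they are given in electronic energy, in the gas phase, at ωB97M-V/def2-TZVP//B3LYP-D3(BJ)/def2-SVP. The blind forecast that the substituted carbon at oxygen path would have the lower barrier holds: the barrier in electronic energy above the separated molecules at ωB97M-V/def2-TZVP//B3LYP-D3(BJ)/def2-SVP in the gas phase on the substituted carbon at oxygen path, 14.5 kcal/mol, is lower than that on the substituted carbon at carbon path, 19.1 kcal/mol. On the size of the gap, the blind forecast of 3.5 kcal/mol for the gap by which the substituted carbon at oxygen path would lie below the other, both barriers taken in electronic energy above the separated molecules at ωB97M-V/def2-TZVP//B3LYP-D3(BJ)/def2-SVP in the gas phase, came out 1.1 kcal/mol too small, which counts as a hit.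

In the calculation, the barrier in electronic energy above the separated molecules at ωB97M-V/def2-TZVP//B3LYP-D3(BJ)/def2-SVP in the gas phase of the substituted carbon at oxygen path lies 4.6 kcal/mol below that of the substituted carbon at carbon path. The substituted carbon at oxygen path is favoured over the substituted carbon at carbon path, of the paths computed. For the energies of the optimised geometries themselves, the barrier in electronic energy above the separated molecules at B3LYP-D3(BJ)/def2-SVP in the gas phase on the substituted carbon at oxygen path, 9.8 kcal/mol, is lower than that on the substituted carbon at carbon path, 14.2 kcal/mol. At the product end of each path, the reaction energy in electronic energy between the separate, relaxed molecules of the two sides at ωB97M-V/def2-TZVP//B3LYP-D3(BJ)/def2-SVP in the gas phase on the substituted carbon at oxygen path, -57.0 kcal/mol, is lower than that on the substituted carbon at carbon path, -45.4 kcal/mol.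

Now the transition states themselves. The charges are IAO charges and the bond orders are of Wiberg's kind, in the IAO basis, at B3LYP-D3(BJ)/def2-SVP. The transition state is early in both paths. How far have the new bonds come at these two points? The mean share of their change in bond order that the two forming bonds have made at the transition state of the substituted carbon at carbon path, 31%, is larger than that at the transition state of the substituted carbon at oxygen path, 24%. And how evenly do they grow? The synchronicity at the transition state of the substituted carbon at carbon path, 0.91, is larger than that at the transition state of the substituted carbon at oxygen path, 0.78.

The charges on the two ends of the nitrile oxide remain. At the carbon end, the charge on C5 at the transition state of the substituted carbon at carbon path, 0.02 e, and that at the transition state of the substituted carbon at oxygen path, 0.03 e, are about the same. At the oxygen end, the charge on O2 at the transition state of the substituted carbon at carbon path, -0.31 e, is more positive than that at the transition state of the substituted carbon at oxygen path, -0.36 e.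

Does the charge on O2 at the transition state go along with the barrier here?

In this pair the lower barrier in electronic energy above the separated molecules at ωB97M-V/def2-TZVP//B3LYP-D3(BJ)/def2-SVP in the gas phase goes with the more negative charge on O2 at the transition state.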